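Look first at what sits on the reacting atoms. In the nitrile oxide `[O-:1][N+:9]#[C:4]Cl`, the carbon C4 carries the chlorine and is triply bonded to N9, and N9 carries O1. N9 bears the formal plus charge and O1 the formal minus charge. In the alkyne `COC(=O)[C:3]#[C:5]C(C)(C)C`, each carbon of the triple bond carries one group: C3 has the methyl ester and C5 has the tert-butyl group. With the atoms labelled, the whole change is `Cl[C:4]#[N+:9][O-:1].COC(=O)[C:3]#[C:5]C(C)(C)C>>COC(=O)[c:3]1[o:1][n:9][c:4](Cl)[c:5]1C(C)(C)C`.

The product `COC(=O)[c:3]1[o:1][n:9][c:4](Cl)[c:5]1C(C)(C)C` is an isoxazole, a ring of five atoms running O1, N9, C4, C5, C3. The chlorine stays on C4, the ester stays on C3, right next to the ring oxygen, and the tert-butyl group stays on C5, between the carbons that carry the other two groups. Two bonds form, C4-C5 and O1-C3. Each one joins an end of the nitrile oxide to an end of the alkyne: O1 goes to the ester carbon, and C4 goes to the carbon with the tert-butyl group. The triple bonds C4-N9 and C5-C3 of the starting materials become ring bonds.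

That leaves three plain questions for anyone planning this ring closure. Where on the path does the transition state lie? How high is it? Do the two new bonds change together or one after the other?

Two conventions apply to the numbers. Barriers are counted from the complex of the two partners; unless something else is named they are given in electronic energy, in the gas phase, at B3LYP-D3(BJ)/def2-SVP. Bond orders are Wiberg bond orders in the IAO basis and charges are IAO charges.

The distances to watch are the two gaps that have to close, C4-C5 and O1-C3. In the calculation, at 2% of the stretch of the path in which the bonds change the electronic energy at B3LYP-D3(BJ)/def2-SVP in the gas phase is 11.9 kcal/mol above the complex of the two partners, with C4-C5 at 2.62 Å (bond order 0.07), O1-C3 at 2.55 Å (0.05).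

Next comes the top of the climb, the structure that sets the height of the whole step. On the computed path, the transition state comes at 24% of the stretch of the path in which the bonds change. The climb to it comes out as a 14.9 kcal/mol barrier in electronic energy above the complex of the two partners at B3LYP-D3(BJ)/def2-SVP in the gas phase, set beside a 17.3 kcal/mol barrier in electronic energy above the complex of the two partners at ωB97M-V/def2-TZVP//B3LYP-D3(BJ)/def2-SVP in the gas phase. Judged by how far the bond changes have come, the transition state is early.

Now for the way the bonds share out the work along the path. The calculation finds that along the path the bonds change in one stage. For the two new bonds, C4-C5 is half changed at 50% of the stretch of the path in which the bonds change, and O1-C3 is half changed at 58% of that stretch.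

What remains to look at is the closed ring at the product end of the stretch, with the chlorine, the tert-butyl group and the ester all in their places. On the calculated path, at 99% of the stretch of the path in which the bonds change the electronic energy at B3LYP-D3(BJ)/def2-SVP in the gas phase is 55.7 kcal/mol below the complex of the two partners, with C4-C5 at 1.53 Å (bond order 1.14), O1-C3 at 1.44 Å (1.05).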